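At the reactant end of the path, before any bond has started to change, the molecule is the closed ring `C[C:10]1=[C:5](c2ccncc2)[C:2](=[O:1])[C:6](=[O:4])[O:3]1`. The whole step, with the same labels on both sides, is `C[C:10]1=[C:5](c2ccncc2)[C:2](=[O:1])[C:6](=[O:4])[O:3]1>>C[C:10]([C:5](c1ccncc1)=[C:2]=[O:1])=[O:3].[C-:6]#[O+:4]`.

The step drawn here, read from left to right, is a loss of carbon monoxide from a furan-2,3-dione to an alpha-oxoketene.

What does the ring consist of? It has five atoms. Going around it, O3 is bonded to C6, C6 to C2, C2 to C5, C5 to C10, and C10 back to O3. C10 and C5 share the ring's double bond. C6 and C2 are neighbouring carbonyl carbons: O4 is double-bonded to C6, and O1 is double-bonded to C2. O3 is the ring oxygen, bonded to the carbonyl carbon C6 on one side and to the alkene carbon C10 on the other.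

What do the reacting atoms carry beyond the ring? C10 bears a methyl group. C5 bears a pyridine ring, attached through the carbon opposite the pyridine nitrogen. That ring therefore stands next to the carbonyl carbon C2, and the methyl group stands next to O3. C6 and C2 bear no group apart from their oxygens.

Which bonds are lost? There are two, and both end at C6: O3-C6 breaks and C6-C2 breaks. The five-membered ring opens, and C6 departs with O4 as the second product, `[C-:6]#[O+:4]`. C6-O4 rises to the triple bond of that small molecule.

What happens to the atoms that stay behind? O3 remains on C10, and O3-C10 rises to a double bond. C10, its methyl group and O3 now make up an acetyl group. C5-C10 drops to a single bond. C2-C5 rises to a double bond.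

What is the remaining molecule? It is the open chain `C[C:10](=[O:3])[C:5](=[C:2]=[O:1])c1ccncc1`. C5 bears the pyridine ring and the acetyl group, and it is double-bonded to C2. C2 is in turn double-bonded to O1, so C2 stands between two double bonds as the central carbon of the ketene unit.

Counted from the minimum at the reactant end of the path, the energies are electronic, at B3LYP-D3(BJ)/def2-SVP in the gas phase; how far a bond has come is measured by the share made of its change in Wiberg bond order from end to end of the path. This step's barrier is 32.5 kcal/mol and its reaction energy +22.7 kcal/mol. At the saddle point O3-C6 measures 2.12 Å (bond order 0.21) and C6-C2 measures 2.14 Å (bond order 0.31). At the saddle point the two breaking bonds have come 72% of their way on the mean; its class, 294 steps computed alike, has a median of 68%, with eight of ten from 66% to 73%: this step lies at the upper edge of that span, within a point of its end. These steps split at their median reaction energy, +19.0 kcal/mol: the less uphill half has its saddle points at a median of 67%, the other half at 72%: in this class the bonds have come less far at the saddle points of the less uphill steps; this step is of the more uphill half. From class to class: of the 116 classes computed alike, the third whose median reaction energies are the most downhill (-107.7 kcal/mol to -31.9 kcal/mol) has its classes' saddle points at a median of 27%, the middle third 40%, the third at the uphill end (-6.0 kcal/mol to +37.8 kcal/mol) 51%; this step's class, at +19.0 kcal/mol, is of the last third; for related steps textbooks know this direction, the more downhill the earlier the saddle point, as the Hammond postulate. Over the steps of this step's class the bond in O3-C6's place is the further along at the saddle point in 80 of every 100, the one in C6-C2's place in 0; in 20 the two are level or no call can be made; for this step no call can be made. A next step of this step's class has 5 points to allow for around the class's median: eight of ten or more of its steps keep within that; less far the less uphill that next step is. B3LYP-D3(BJ)/def2-SVP puts this step's reaction energy too high: on the same geometries ωB97M-V/def2-TZVP gives +15.5 kcal/mol. At ωB97M-V/def2-TZVP the median reaction energy for this step's class would be about +12 kcal/mol in place of +19.0 kcal/mol.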